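Picture yourself handed only the drawings. The forecaster thought of a four-centre swap as soon as it saw them. Here are those drawings: `[H]/[N:9]=[CH:5]/C.[H]/N=[C:7](\C)[OH:6]>>[H]/N=[C:7](\C)[NH:9][CH:5](C)[OH:6]`. One reactant is `[H]/[N:9]=[CH:5]/C`, where N9 is doubly bonded to C5. The other reactant is `[H]/N=[C:7](\C)[OH:6]`, where C7 bears a methyl group, an imino nitrogen and the hydroxyl oxygen O6. The product is the single molecule `[H]/N=[C:7](\C)[NH:9][CH:5](C)[OH:6]`.

Which bonds change between the pictures? C7-N9 forms. O6-C5 forms. C7-O6 breaks. C5-N9 drops to a single bond. The four reacting atoms C7, O6, C5 and N9 make up a four-membered ring at the transition state.

What did the forecaster make of that ring? The forecaster reasoned that no proton moves and no catalyst helps, so the barrier should be above that of a simple polar addition. It reasoned that the lone pair on N9 should make a good nucleophile, and that the amidine product should be stabilised, so the barrier would stay below that of an all-carbon ring. The forecaster held that the imino nitrogen on C7 should make that carbon open to attack. The forecaster judged the hydroxyl group a poor leaving group, so the oxygen would have to shift to C5 and could not simply depart. For the geometry, the forecaster pictured the new carbon-nitrogen bond as partly made, and it expected the old carbon-oxygen bond to be stretched but unbroken. The forecaster assumed a reaction energy near zero or mildly negative, so it expected a central transition state.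

Turn to the saddle point itself. What do the distances look like in the ring? The calculation gives C7-N9 at 1.73 Å and O6-C5 at 1.84 Å and C7-O6 at 1.65 Å at the transition state. Set the two bonds to oxygen side by side: C7-O6 at the transition state, 1.65 Å, is shorter than O6-C5, 1.84 Å.

Lengths are one view, and bond orders are another. A word on definitions is due here: bond orders are Wiberg bond orders in the IAO basis and charges are IAO charges, at B3LYP-D3(BJ)/def2-SVP on the data set's geometries. The calculation gives C7-N9 with a bond order of 0.60 at the transition state and C7-O6 with a bond order of 0.62. For the two forming bonds, the bond order of O6-C5 at the transition state, 0.46, is smaller than that of C7-N9, 0.60. For the imine bond the calculation gives C5-N9 with a bond order of 1.31 at the transition state. On how far each bond has come: C7-N9 stands at 53% of its change in bond order, and O6-C5 stands at 49% of its change in bond order. For the breaking bond, C7-O6 stands at 43% of its change in bond order. Over the ring as a whole, on average the three forming and breaking bonds stand at 48% of their change in bond order.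

How high does the saddle point stand? You need the convention before any number: energies are given in electronic energy at B3LYP-D3/TZVP in the gas phase, unless something else is named, and a barrier is counted from the separate reactants, each as the data set optimised it on its own. The energies are the RGD1 data set's own, at B3LYP-D3/TZVP; the set assigned the saddle point to this reaction with a trained classifier and reports no path followed from it at a DFT level; bond orders and charges are ours, at B3LYP-D3(BJ)/def2-SVP on the data set's geometries. The calculation gives a barrier of 57.9 kcal/mol in electronic energy at B3LYP-D3/TZVP in the gas phase (above the separate reactants, each as the data set optimised it on its own). For the two sides of the equation it gives a reaction energy of -16.3 kcal/mol in electronic energy at B3LYP-D3/TZVP in the gas phase (between the molecules of the two sides, each as the data set optimised it on its own). For the way back it gives a reverse barrier of 74.1 kcal/mol in electronic energy at B3LYP-D3/TZVP in the gas phase (above the product as the data set optimised it on its own).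

That leaves you with the verdicts, item by item. On the height: the blind forecast of 40.0 kcal/mol for the barrier in electronic energy at B3LYP-D3/TZVP in the gas phase (above the separate reactants, each as the data set optimised it on its own) came out 17.9 kcal/mol too low. On the new bond to nitrogen: the blind forecast of 1.90 Å for C7-N9 at the transition state came out 0.17 Å too long. On the bond that oxygen gives up: the forecast of 1.80 Å for C7-O6 came out 0.15 Å too long, which counts as a hit. On the place of the saddle point: the blind forecast that the transition state would be central holds: the saddle point is central.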